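Question: for the fragmentation `C[CH:4]([NH:7][N:1]=O)[CH3:3]>>[H]/[N:7]=[CH:4]/C.O=[N:1][CH3:3]`, what would a reader of the structures alone say about the barrier, the two partial bonds to the migrating methyl group and the position of the transition state, and what does the calculation say on each point?

The forecaster could see the drawn structures, the list of bonds that change, and the method and medium that were asked for; it could see no energy, no length and no bond order. The structures themselves show this. The reactant `C[CH:4]([CH3:3])[NH:7][N:1]=O` carries two methyl groups on C4, and C4 is bonded to N7, which bears a hydrogen and the nitroso nitrogen N1. In the products `[H]/[N:7]=[CH:4]/C` and `[CH3:3][N:1]=O` the methyl carbon C3 has left C4 and sits on N1. C3-N1 forms. C4-C3 breaks, and N7-N1 breaks as well. C4-N7 rises to a double bond. The reacting atoms C3, C4, N7 and N1 close a ring of four atoms at the transition state.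

The forecaster reasoned that a methyl carbon has no p orbital with which to bridge two partners. It would therefore sit away from both C4 and N1 at the saddle point. The forecaster argued that such a shift, coupled to the cleavage of a carbon-carbon single bond, should cost a great deal of energy. It thought that the weakness of the nitrogen-nitrogen bond and the stability of the products would help only a little. For the geometry, the forecaster pictured the methyl group roughly midway between C4 and N1, with both partial bonds stretched. It expected the forming bond to be slightly the shorter of the two, since it reasoned that a carbon-nitrogen bond is intrinsically shorter than a carbon-carbon bond. The forecaster judged bond making and bond breaking to be about equally advanced and the overall energy change moderate, and it concluded that the transition state would be central.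

Now the calculation, beginning with the geometry. The breaking bond starts from a C4-C3 distance of 1.53 Å at the reactant end of the path, and the optimised saddle point has a C4-C3 distance of 2.23 Å at the transition state. On this length, the forecast of 2.12 Å for C4-C3 was 0.11 Å too short, which counts as a hit. The new bond to nitrogen shows a C3-N1 distance of 2.14 Å, on its way to a C3-N1 distance of 1.47 Å at the product end of the path. The blind forecast of 2.02 Å for C3-N1 at the transition state was 0.12 Å too short, which counts as a hit. The third bond of the ring, between the two nitrogen atoms, goes from an N7-N1 distance of 1.33 Å at the reactant end of the path to an N7-N1 distance of 1.87 Å at the transition state.

The next matter is how far each bond has come; here bond orders are Wiberg bond orders in the IAO basis and charges are IAO charges, at B3LYP-D3(BJ)/def2-SVP. In these terms, C4-C3 has covered 64% of the way to its product bond order at the transition state, and N7-N1 has covered 62% of the way to its product bond order. For the forming bond, C3-N1 has covered 41% of the way to its product bond order. By this measure, bond breaking is ahead of bond making, whereas the forecaster had expected the two to be about equally advanced. Over all of them, the three forming and breaking bonds have made 56% of their change in bond order on average. Regarding the place of the saddle point on the path, the blind forecast that the transition state would be central holds: the saddle point is central.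

What remains is the height of the saddle point. As a convention, barriers are counted from the minimum at the reactant end of the path; unless something else is named they are given in electronic energy, in the gas phase, at ωB97M-V/def2-TZVP//B3LYP-D3(BJ)/def2-SVP. The products lie at a reaction energy in electronic energy between the minima at the two ends of the path at ωB97M-V/def2-TZVP//B3LYP-D3(BJ)/def2-SVP in the gas phase that comes to 23.9 kcal/mol. The climb from the reactant amounts to a barrier in electronic energy above the minimum at the reactant end of the path at ωB97M-V/def2-TZVP//B3LYP-D3(BJ)/def2-SVP in the gas phase that comes to 80.9 kcal/mol. Against that value, the blind forecast of 62.0 kcal/mol for the barrier in electronic energy above the minimum at the reactant end of the path at ωB97M-V/def2-TZVP//B3LYP-D3(BJ)/def2-SVP in the gas phase was 18.9 kcal/mol too low.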